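Bonds to make and break, read off `C/[N:4]=[CH:8]/[C:6](F)=[CH:3]\[O:9][C:1](C)=O>>C[N:4](/[CH:8]=[C:6](/F)[CH:3]=[O:9])[C:1](C)=O`: N4-C1 forms and O9-C1 breaks. The step drawn here, read from left to right, is a 1,5-shift of an acyl group from oxygen to nitrogen. The reactant is an open chain, an imine and an enol acetate joined through the C8-C6 bond. At one end, N4 bears a methyl group and is double-bonded to C8, which carries one hydrogen. At the other end, O9 links C3 to the acetyl carbon C1, and C1 bears a methyl group and a carbonyl oxygen. C3 carries one hydrogen and is double-bonded to C6, the carbon with the fluorine. Along the chain, N4-C8 drops to a single bond and C6-C3 drops to a single bond, while C8-C6 rises to a double bond and C3-O9 rises to a double bond. The product is new in two places: N4 is now an amide nitrogen bearing the acetyl group, and C3 is now an aldehyde carbon with O9 as its carbonyl oxygen. Counted from the reactant at its lowest located minimum: electronic energies, gas phase, geometries from B3LYP-D3(BJ)/def2-SVP throughout. This step's barrier is 17.3 kcal/mol at B3LYP/def2-SVP and 14.0 kcal/mol at B3LYP-D3(BJ)/def2-SVP: it moves by -3.3 kcal/mol. Eight of ten of the 146 steps of its class computed alike show a move between -4.8 kcal/mol and -0.8 kcal/mol, with a median of -3.3 kcal/mol: this step lies inside that span. For a next step of this class computed alike: add the class's median to the barrier at B3LYP/def2-SVP and allow for 2.5 kcal/mol: in eight of ten or more of these steps the sum lay that near the barrier at B3LYP-D3(BJ)/def2-SVP. With nothing added this step's barriers at B3LYP/def2-SVP and at B3LYP-D3(BJ)/def2-SVP lie 3.3 kcal/mol apart; the class's median added gives a sum of 14.0 kcal/mol, 0.0 kcal/mol away: within the allowance. This step is one of the 146 steps counted.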